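The forecaster looked at `N#Cc1cccc([N:9]=[N+:4]=[N-:3])c1.C[C:5](C=O)=[CH2:6]>>C[C@@:5]1(C=O)[N:9](c2cccc(C#N)c2)[N:4]=[N:3][CH2:6]1` and reasoned from the aldehyde group on C5. The step drawn here, read from left to right, is a 1,3-dipolar cycloaddition of an azide to an alkene. Partner A is `N#Cc1cccc([N:9]=[N+:4]=[N-:3])c1`, which bears N3, N4 and N9, and partner B is `[CH2:6]=[C:5](C)C=O`, which bears C5 and C6. N9 carries the benzene ring with its cyano group, and N3 is the free end of the three-nitrogen chain. C6 is the methylene end of the double bond, while C5 bears the methyl group and the aldehyde group. N9-C5 and N3-C6 form, and a five-membered ring closes through N9, N4, N3, C6 and C5. C5-C6 and N9-N4 drop to single bonds.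

The forecaster reasoned that the aldehyde group would lower the empty orbital of the alkene. It reasoned that the filled orbital of the azide would then do the attacking. The forecaster argued that the barrier would reflect mostly the intrinsic cost of the addition. It reasoned that the azide would have to bend on the way. The forecaster expected N3 to act as the nucleophile toward the open methylene carbon C6 (probably a mistake, as an azide's nucleophilic end is the substituted nitrogen, here N9), so by its reasoning N3-C6 should be the shorter contact at the transition state. N9-C5 should stay the longer one, at the quaternary carbon C5. Both contacts were expected to stay long next to the final single bonds. The forecaster judged that azide and alkene would bend only slightly. It concluded that the transition state would be early.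

Now the calculation. Unless the sentence names something else, read every energy as electronic energy at B3LYP-D3(BJ)/def2-TZVP on geometries from B3LYP-D3(BJ)/def2-SVP in the gas phase and every barrier as measured from the separated molecules. How high is the climb? A first figure is a barrier that comes to 10.7 kcal/mol above the separated molecules, in electronic energy at B3LYP-D3(BJ)/def2-SVP in the gas phase. The reference figure is a barrier that comes to 15.0 kcal/mol above the separated molecules, in electronic energy at B3LYP-D3(BJ)/def2-TZVP//B3LYP-D3(BJ)/def2-SVP in the gas phase. The blind forecast of 19.0 kcal/mol for the barrier in electronic energy above the separated molecules at B3LYP-D3(BJ)/def2-TZVP//B3LYP-D3(BJ)/def2-SVP in the gas phase lies 4.0 kcal/mol over the calculated value. The saddle point has a single imaginary frequency of 396i cm-1, and the path runs in one stage. Across the whole step the calculation has a -16.2 kcal/mol reaction energy between the separate, relaxed molecules of the two sides, in electronic energy at B3LYP-D3(BJ)/def2-TZVP//B3LYP-D3(BJ)/def2-SVP in the gas phase.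

What does the climb consist of, partner by partner? Here the electronic distortion energy of partner A at B3LYP-D3(BJ)/def2-SVP in the gas phase, 23.7 kcal/mol, is larger than that of partner B, 8.2 kcal/mol. Against this stands an electronic interaction energy of -21.1 kcal/mol between the two distorted partners at the transition state at B3LYP-D3(BJ)/def2-SVP in the gas phase.

The optimised structure is s-trans, with the oxygen of the carbonyl group on C5 away from the double bond C5-C6. How long are the forming bonds there? For scale, the path closes with an N9-C5 distance of 1.48 Å at the product end of the path and an N3-C6 distance of 1.47 Å. The saddle point itself has an N9-C5 distance of 2.24 Å at the transition state. The forecast of 2.42 Å for N9-C5 is 0.18 Å longer than the calculated value. The other new bond comes with an N3-C6 distance of 1.98 Å. The forecast of 2.20 Å for N3-C6 is 0.22 Å longer than the calculated value. In the motion across the saddle point, of the stretching of the two forming bonds in the imaginary mode, N3-C6 makes up 73%.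

Bonding comes next, and the charges are IAO charges and the bond orders are of Wiberg's kind, in the IAO basis, at B3LYP-D3(BJ)/def2-SVP. The two new bonds show an N9-C5 bond order of 0.26 at the transition state and an N3-C6 bond order of 0.46. The bonds of the old framework stand at an N9-N4 bond order of 1.39, a C5-C6 bond order of 1.42 and an N4-N3 bond order of 2.05. Between the two molecules, partner B has given up 0.06 e of charge at the transition state, and partner A has taken up 0.06 e of charge at the transition state. The net flow is toward the azide, so by this measure the guess that its filled orbital would do the attacking does not hold. How far have the new bonds come? At the transition state, N9-C5 is less advanced than N3-C6: N9-C5 stands at 28% of its change in bond order at the transition state, and N3-C6 stands at 46% of its change in bond order. The two forming bonds have made 37% of their change in bond order on average. The blind forecast that the transition state would be early holds: this is an early transition state. With the geometries unchanged, a better level, ωB97M-V/def2-TZVP, gives this step a barrier of 17.5 kcal/mol and a reaction energy of -26.4 kcal/mol.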